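`COC(=O)C[N+:1](=[CH2:6])[O-:8].C[Se][CH:2]=[CH2:9]`

Student: How do I follow this reaction along its path, from the two molecules to the new ring?

Tutor: Begin with the ring of atoms in which the bonds change: five atoms, N1, C6, C9, C2 and O8. Here is the reaction as drawn: `COC(=O)C[N+:1](=[CH2:6])[O-:8].C[Se][CH:2]=[CH2:9]>>COC(=O)C[N:1]1[CH2:6][CH2:9][C@H:2]([Se]C)[O:8]1`. As drawn, from left to right, this step is a 1,3-dipolar cycloaddition of a nitrone to an alkene.

Read the left molecule with its labels, `COC(=O)C[N+:1](=[CH2:6])[O-:8]`. N1 carries the formal positive charge. It holds a double bond to the methylene carbon C6, a single bond to O8, which carries the formal negative charge, and a methylene group that leads on to the ester group. The right molecule, `C[Se][CH:2]=[CH2:9]`, has a double bond between C2 and the terminal carbon C9, and C2 carries the methylseleno group.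

Now walk round the ring of the product, `COC(=O)C[N:1]1[CH2:6][CH2:9][C@H:2]([Se]C)[O:8]1`: from N1 to C6, from C6 to C9, from C9 to C2, from C2 to O8, and from O8 back to N1. Two bonds form, C6-C9 and O8-C2, and a five-membered ring closes. C6-N1 drops to a single bond, and C9-C2 drops to a single bond. N1 and O8 carry no formal charge in the product, and C2 keeps its methylseleno group. The transition state on this path is endo, with methylseleno as the reference group.

Now we can walk along the path. The setting, unless another is named: electronic energy, B3LYP-D3(BJ)/def2-SVP, the gas phase, with a barrier measured from the complex of the two partners. By bond order is meant the Wiberg bond order in the IAO basis.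

Put your eye on the pairs C6 and C9, O8 and C2. 1% of the way along the stretch of the path in which the bonds change, the electronic energy at B3LYP-D3(BJ)/def2-SVP in the gas phase lies 3.4 kcal/mol above the complex of the two partners; C6-C9 measures 2.68 Å (bond order 0.07), O8-C2 measures 2.62 Å (0.06).

Where does the transition state lie? The transition state lies at 43% of the stretch of the path in which the bonds change. Keep watching C6-C9 and O8-C2 at that point: 43% of the way along the stretch of the path in which the bonds change, the electronic energy at B3LYP-D3(BJ)/def2-SVP in the gas phase lies 11.6 kcal/mol above the complex of the two partners; C6-C9 measures 2.11 Å (bond order 0.44), O8-C2 measures 2.24 Å (0.30).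

How high is the barrier? The calculation gives an 11.6 kcal/mol barrier in electronic energy above the complex of the two partners at B3LYP-D3(BJ)/def2-SVP in the gas phase. Beside it stands a 15.6 kcal/mol barrier in electronic energy above the complex of the two partners at ωB97M-V/def2-TZVP//B3LYP-D3(BJ)/def2-SVP in the gas phase.

Is this transition state early or late? At the transition state the two forming bonds stand, on average, at 36% of their change in bond order; under 40% counts as early and over 60% as late, so it is early; the per cent of the stretch measures something else, the place on the way. Along the path the bonds change in one stage.

From the point at 43% of the stretch of the path in which the bonds change, the energy has 38.8 kcal/mol yet to fall to the minimum at the product end of the path. Overall, the step shows a reaction energy that comes to -27.2 kcal/mol in electronic energy between the minima at the two ends of the path at B3LYP-D3(BJ)/def2-SVP in the gas phase.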